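What sits on or next to the reacting atoms? In `O=C[C:5]([CH:8]=[CH2:9])=[CH2:2].C/[N:3]=[CH:1]/c1ccncc1>>C[N:3]1[CH2:9][CH:8]=[C:5](C=O)[CH2:2][C@@H:1]1c1ccncc1` the four-carbon piece `[CH2:9]=[CH:8][C:5](=[CH2:2])C=O` carries a formyl group on C5, directly beside its end carbon C2, while the other end, C9, carries two hydrogens. The partner `C/[N:3]=[CH:1]/c1ccncc1` has a methyl group on N3 and the 4-pyridyl ring on C1. C2-C1 forms and C9-N3 forms, joining the two ends of the four-carbon piece to the two atoms of the carbon-nitrogen double bond. C1-N3 drops to a single bond. C2-C5 and C8-C9 drop to single bonds, and C5-C8 rises to a double bond. In all four members the reacting atoms form a ring of six atoms.

What changes between the members? The group on C1 changes, and it stands directly on a reacting atom. The imine `C/[N:3]=[CH:1]/C1OCCO1` puts a 1,3-dioxolan-2-yl group there, a five-membered ring whose attached carbon stands between two oxygens. The imine `CC/[CH:1]=[N:3]/C` has an ethyl group, and `C/[N:3]=[CH:1]/C1CC1` has a cyclopropyl group, a three-membered carbon ring. Sorted by the atom that touches C1, the members fall into three kinds: a ring carbon of the nitrogen-containing six-membered ring in the 4-pyridyl member, a carbon bearing two oxygens in the 1,3-dioxolan-2-yl member, and a carbon bearing only carbon and hydrogen in the ethyl and cyclopropyl members.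

What could be said from these drawings alone? The forecaster reasoned that a group able to spread the developing bond at C1 through its pi system should lower the barrier most. The forecaster expected that the 4-pyridyl ring would do this best by conjugating with the imine and the forming bond. The forecaster judged that the cyclopropyl ring would donate through its bent bonds less effectively and would come second. Ethyl should sit third, with weak inductive donation to offer. The forecaster argued that the two oxygens of the 1,3-dioxolan-2-yl group would drain electron density from C1 and give the highest barrier of the four.

A barrier needs a definition before it can be tested: here the level is ωB97M-V/def2-TZVP//B3LYP-D3(BJ)/def2-SVP in the gas phase, energies are told in electronic energy and a barrier is measured from the separated molecules, save where something else is named. The members are compared by their endo transition states, and the exo ones are left out. How high are the four climbs?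

The blind forecast that the barriers would rise in the order the 4-pyridyl member, the cyclopropyl member, the ethyl member and the 1,3-dioxolan-2-yl member does not hold: in rising order of the barrier in electronic energy above the separated molecules at ωB97M-V/def2-TZVP//B3LYP-D3(BJ)/def2-SVP in the gas phase: the 4-pyridyl member, 21.3 kcal/mol, and the 1,3-dioxolan-2-yl member, 21.9 kcal/mol, about the same; the ethyl member, 24.2 kcal/mol, and the cyclopropyl member, 24.5 kcal/mol, about the same.

How wide is the gap? The series spans a range of 3.2 kcal/mol between the lowest and the highest value of the barrier in electronic energy above the separated molecules at ωB97M-V/def2-TZVP//B3LYP-D3(BJ)/def2-SVP in the gas phase in the series. What does the second method in the calculation give for the same spread? It comes to a range of 4.2 kcal/mol between the lowest and the highest value of the barrier in electronic energy above the separated molecules at B3LYP-D3(BJ)/def2-SVP in the gas phase in the series.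

Is the reaction energy a quantity that moves with the barrier? In rising order of the reaction energy in electronic energy between the separate, relaxed molecules of the two sides at ωB97M-V/def2-TZVP//B3LYP-D3(BJ)/def2-SVP in the gas phase: the 1,3-dioxolan-2-yl member, -39.9 kcal/mol; the cyclopropyl member, -37.4 kcal/mol, and the 4-pyridyl member, -37.1 kcal/mol, and the ethyl member, -36.7 kcal/mol, about the same.

Next comes the geometry at the transition state, one new bond at a time. In rising order of the length of C2-C1 at the transition state: the 1,3-dioxolan-2-yl member, 2.12 Å; the ethyl member, 2.20 Å; the cyclopropyl member, 2.24 Å; the 4-pyridyl member, 2.32 Å.

Does the C2-C1 distance at the transition state go along with the barrier?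

Among the four members, in two of the four pairs that differ in both, the lower barrier in electronic energy above the separated molecules at ωB97M-V/def2-TZVP//B3LYP-D3(BJ)/def2-SVP in the gas phase goes with the shorter C2-C1 distance at the transition state, in the other two with the longer: the two do not go one way together.

The other new bond is C9-N3. In rising order of the length of C9-N3 at the transition state: the 4-pyridyl member, 1.97 Å; the cyclopropyl member, 2.02 Å; the ethyl member, 2.10 Å; the 1,3-dioxolan-2-yl member, 2.20 Å.

Does the C9-N3 distance at the transition state go along with the barrier?

Among the four members, in two of the four pairs that differ in both, the lower barrier in electronic energy above the separated molecules at ωB97M-V/def2-TZVP//B3LYP-D3(BJ)/def2-SVP in the gas phase goes with the shorter C9-N3 distance at the transition state, in the other two with the longer: the two do not go one way together.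

By bond order is meant the Wiberg bond order in the IAO basis, at B3LYP-D3(BJ)/def2-SVP. With that measure in hand, how far has each new bond come, member by member? C2-C1 has made 31% of its change in bond order at the transition state of the 4-pyridyl member, and C9-N3 has made 48% of its change in bond order. Turning to the 1,3-dioxolan-2-yl member, C2-C1 has made 41% of its change in bond order at the transition state of the 1,3-dioxolan-2-yl member, and C9-N3 has made 34% of its change in bond order. In the ethyl member, C2-C1 has made 37% of its change in bond order at the transition state of the ethyl member, and C9-N3 has made 39% of its change in bond order. At the transition state of the ethyl member, C9-N3 and C2-C1 are about equally far along. For the cyclopropyl member, C2-C1 has made 35% of its change in bond order at the transition state of the cyclopropyl member, and C9-N3 has made 44% of its change in bond order.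

Where on the path does the saddle point lie? The transition state is early in all four members.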